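Let us take our time with this one. Here is the step as drawn: `c1cc(Cl)ccc1-c1ccc(CCS([C@H]2CC[C@@H](Cn3c(c4ccccc4nn3)=O)[CH:6]2)(=O)=O)cc1.[CH:4](=[CH2:2])C#N>>N#C[CH:4][CH2:2][C@H:6]1[C@@H](CC[C@@H]1S(=O)(=O)CCc1ccc(-c2ccc(Cl)cc2)cc1)Cn1nnc2ccccc2c1=O`. On the substrate, C6 is the ring carbon that carries the unpaired electron, and it bears one hydrogen. One ring neighbour of C6 holds a methylene group bonded to a nitrogen of the fused triazinone system. The other ring neighbour holds the sulfonyl group, whose ethyl chain runs to a chlorinated biphenyl. On the acrylonitrile, C2 is the methylene end of the double bond, and C4 carries the cyano group and one hydrogen. As drawn, the step is an attack of a carbon radical on an alkene bearing an acceptor group.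

What has to change? One bond forms, C6-C2, and C2-C4 becomes a single bond. In the product the unpaired electron stands on C4, next to the cyano group. We ask two things of the transition state: how far apart are C6 and C2 there, and how much has the double bond stretched? The computed structure shows C6-C2 at 2.27 Å in the transition state, and beside it C2-C4 at 1.36 Å at the transition state. For comparison, the two outer pictures carry C2-C4 at 1.33 Å at the start of the path, C2-C4 at 1.49 Å in the path's last minimum and C6-C2 at 1.54 Å at the end of the path.

Now we turn to the energies: how high is the climb, and where does the step stand as a whole? For these questions, barriers start from the two partners' complex, as gas-phase electronic energy. Energies and geometries were computed with a neural network potential, OrbMol v2. The addition asks for a barrier of 5.1 kcal/mol. The step as a whole has a -26.3 kcal/mol reaction energy between the two end minima. Only one starting arrangement and conformer of the partners was followed. The potential was trained to match ωB97M-V/def2-TZVPD.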